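When `[S-][N+]#Cc1ccc(Cl)cc1` adds across the double bond of `C=COC(C)=O`, what barrier does each of the two orientations have, and what goes with the lower one?

Both paths start from the same two molecules. With labels they are `Clc1ccc([C:3]#[N+:5][S-:8])cc1` and `CC(=O)O[CH:4]=[CH2:6]`. In the chlorophenyl partner, C3 carries the ring and has a triple bond to N5, which bears a formal positive charge, and S8, bound to N5, bears a formal negative charge. In the other molecule, C4 carries the oxygen of the ester group and C6 is the methylene end of the double bond. On both paths C3 and S8 each take up one alkene carbon, with N5 between them in the new ring. On both, two new bonds form, C3-N5 drops to a double bond and C4-C6 drops to a single bond. Each product holds a five-membered ring.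

The paths differ in which alkene carbon goes to which end. On the substituted carbon at carbon path, the new bonds are C3-C4 and S8-C6, in `Clc1ccc([C:3]#[N+:5][S-:8])cc1.CC(=O)O[CH:4]=[CH2:6]>>CC(=O)O[C@@H:4]1[C:3](c2ccc(Cl)cc2)=[N:5][S:8][CH2:6]1`. On the substituted carbon at sulfur path, the new bonds are C3-C6 and S8-C4, in `Clc1ccc([C:3]#[N+:5][S-:8])cc1.CC(=O)O[CH:4]=[CH2:6]>>CC(=O)O[C@@H:4]1[S:8][N:5]=[C:3](c2ccc(Cl)cc2)[CH2:6]1`. C4 is thus bonded to C3 in `CC(=O)O[C@H:4]1[CH2:6][S:8][N:5]=[C:3]1c1ccc(Cl)cc1` and to S8 in `CC(=O)O[C@H]1CC(c2ccc(Cl)cc2)=NS1`.

Three matters stay open. How far have the new bonds come at each transition state? What barrier does each path have? Which charges differ between the two transition states, and does any of them go with the barrier?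

To follow the new bonds, note that the bond orders are of Wiberg's kind, in the IAO basis and the charges are IAO charges, at B3LYP-D3(BJ)/def2-SVP. Take the substituted carbon at carbon path, with its pair C3-C4 and S8-C6: C3-C4 has made 30% of its change in bond order at the transition state of the substituted carbon at carbon path, and S8-C6 has made 30% of its change in bond order. Set against each other, S8-C6 and C3-C4 are about equally far along at the transition state of the substituted carbon at carbon path. Now the substituted carbon at sulfur path, where C3 meets C6 and S8 meets C4: C3-C6 has made 29% of its change in bond order at the transition state of the substituted carbon at sulfur path, and S8-C4 has made 23% of its change in bond order. On the position of the saddle points, the transition state is early in both paths.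

The energies come next. What follows is electronic energy at ωB97M-V/def2-TZVP on geometries from B3LYP-D3(BJ)/def2-SVP in the gas phase wherever nothing else is named, with each barrier counted from the separated molecules. Both paths start from the same pair of molecules, and in the calculation going from the substituted carbon at sulfur path to the substituted carbon at carbon path raises the barrier in electronic energy above the separated molecules at ωB97M-V/def2-TZVP//B3LYP-D3(BJ)/def2-SVP in the gas phase by 1.9 kcal/mol, from 8.2 kcal/mol to 10.1 kcal/mol. The substituted carbon at sulfur path is favoured over the substituted carbon at carbon path, of the paths computed. A second comparison of the barriers stands beside this one: the barrier in electronic energy above the separated molecules at B3LYP-D3(BJ)/def2-SVP in the gas phase on the substituted carbon at carbon path, 5.7 kcal/mol, is higher than that on the substituted carbon at sulfur path, 3.5 kcal/mol. At the end of each path stands its five-membered ring, and the reaction energy in electronic energy between the separate, relaxed molecules of the two sides at ωB97M-V/def2-TZVP//B3LYP-D3(BJ)/def2-SVP in the gas phase on the substituted carbon at carbon path, -52.1 kcal/mol, is higher than that on the substituted carbon at sulfur path, -54.7 kcal/mol.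

Where do the two transition states differ at the atoms? Start at C3, the carbon bearing the chlorophenyl ring: the charge on C3 at the transition state of the substituted carbon at sulfur path, 0.11 e, and that at the transition state of the substituted carbon at carbon path, 0.09 e, are about the same. Then the alkene carbons, C4 and C6 in that order. On the substituted carbon at carbon path, the transition state has a charge of 0.01 e on C4 at the transition state of the substituted carbon at carbon path and a charge of -0.30 e on C6. On the substituted carbon at sulfur path, it has a charge of 0.06 e on C4 at the transition state of the substituted carbon at sulfur path and a charge of -0.35 e on C6. Then comes S8, the atom at the other end of the chain from C3: the charge on S8 at the transition state of the substituted carbon at sulfur path, 0.01 e, is more negative than that at the transition state of the substituted carbon at carbon path, 0.07 e. Does the charge on S8 at the transition state go along with the barrier in this pair?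

In this pair the lower barrier in electronic energy above the separated molecules at ωB97M-V/def2-TZVP//B3LYP-D3(BJ)/def2-SVP in the gas phase goes with the less positive charge on S8 at the transition state.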